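The question is which bonds change in `[CH:3]#[N+:7][S-:1].CC(=O)c1ccc([C:9]#[CH:4])cc1>>CC(=O)c1ccc(-[c:9]2[cH:3][n:7][s:1][cH:4]2)cc1` and how high the barrier to that change is.

Two bonds have to be made, C3-C9 and S1-C4. No bond has to be cut outright: C3-N7 and C9-C4, each a triple bond as drawn, remain bonds between the same atoms and become bonds of the new ring.

Now the reactants. The sulfur-bearing partner is a nitrile sulfide, a chain of three heavy atoms. C3 carries one hydrogen and is triply bonded to N7, and N7 is singly bonded to S1. As drawn, N7 bears a formal positive charge and S1 a formal negative charge. The other partner is a six-membered carbon ring with two groups para to each other, an acetyl group and an ethynyl group. C9 is the alkyne carbon joined to the six-membered ring, and C4 is the terminal alkyne carbon with its one hydrogen.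

C3 and S1 are the two ends of the chain, and each end takes one alkyne carbon, so a ring closes. Of the two possible pairings, the product as drawn has C3 bonded to C9 and S1 bonded to C4.

Counted round, the new ring of the product has five members: one sulfur, one nitrogen and three carbons. Its sequence runs S1, N7, C3, C9, C4 and back to S1. C9 keeps the six-membered ring with its acetyl group, so this substituent stands on the ring carbon between C3 and C4. C3 and C4 each keep their hydrogen. No bond of the acetyl group or of the six-membered ring stands among those that change. In the calculation, C3-C9 and S1-C4 form in the same step, with one saddle point between the complex of the two partners and the product.

How high is the barrier to that step?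

Energies are electronic, at B3LYP-D3(BJ)/def2-SVP; the barrier is counted from the complex of the two partners; each number in a solvent rests on single points at the gas-phase geometries and is set against the gas phase; 0.5 kcal/mol or less counts as about the same. The calculation gives a barrier of 11.8 kcal/mol in the gas phase. With the conductor-like model, acetonitrile raises the barrier by 1.8 kcal/mol; toluene raises it by 0.9 kcal/mol. With SMD, acetonitrile raises the barrier by 1.8 kcal/mol; toluene raises it by 1.0 kcal/mol. The conductor-like model and SMD lie within 0.5 kcal/mol of each other in the barrier, for each solvent. Charges are IAO charges.

The labelled atoms are, as drawn, C3, N7 and S1 of the nitrile sulfide chain and the alkyne carbons C9 and C4; C3-C9 and S1-C4 are the new bonds, and the triple bonds C3-N7 and C9-C4 become ring bonds. The labelled atoms bear about as much charge, whatever its sign, at the transition state as at the reactant end of the path. Of every 100 steps computed alike whose labelled atoms bear about as much charge, signs aside, at the transition state, acetonitrile in the conductor-like model lowers the barrier in 48, leaves it about the same in 35 and raises it in 17: this step is one of the 17 with the higher barrier; in SMD acetonitrile raises this step's barrier.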